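`C[C@H:6]1[CH:1]=[C:2](C=O)[CH2:9][C:4]1=[O:8]>>C/[CH:6]=[CH:1]/[C:2](C=O)=[CH2:9].[C-:4]#[O+:8]`

`C[Si](C)(C)[C:2]1=[CH:1][C@H:6](C)[C:4](=[O:8])[CH2:9]1>>C[Si](C)(C)[C:2](/[CH:1]=[CH:6]/C)=[CH2:9].[C-:4]#[O+:8]`

Each of the two reactions drawn here, read from left to right, is a cheletropic loss of carbon monoxide from a cyclic ketone to a diene.

The formyl member and the trimethylsilyl member share one skeleton, a five-membered cyclic ketone with a double bond in its ring. The carbonyl carbon C4 is double-bonded to O8 and flanked by C6, a stereocentre that carries a methyl group, and by the methylene carbon C9. C1 and C2 make up the ring double bond, with C1 joined to C6 and C2 joined to C9. In both members C6-C4 breaks and C9-C4 breaks, which opens the ring, and C4 departs with O8 as carbon monoxide. C6-C1 rises to a double bond, C2-C9 rises to a double bond, C4-O8 rises to a triple bond, and C1-C2 drops to a single bond. The one group that is changed stands on C2: a formyl group in the formyl member, a trimethylsilyl group in the trimethylsilyl member. Neither broken bond ends at C2; it stands next to C9, one of the two carbons that part from C4, and its bonds to C1 and C9 are the ones that change between single and double. Besides carbon monoxide, each member gives an open-chain diene with C6, C1, C2 and C9 in a row, the methyl group on C6, a methylene end at C9 and the changed group on C2.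

Gaps of 1.0 kcal/mol or less are left uncalled; a barrier means, for both members, the height above the reactant at its lowest located minimum; both kinds of energy are computed on one set of geometries, optimised at B3LYP-D3(BJ)/def2-SVP, with the harmonic frequencies from there; the numbers compared are barriers at B3LYP-D3(BJ)/def2-SVP in the gas phase; for the free energies every molecule counts as an ideal gas at 1 atm and 298.15 K. In electronic energy the barrier is 49.6 kcal/mol for the formyl member and 51.4 kcal/mol for the trimethylsilyl member: the two lie 1.8 kcal/mol apart, and the formyl member has the lower barrier. In free energy the calculation gives 46.1 kcal/mol for the formyl member and 48.4 kcal/mol for the trimethylsilyl member: the formyl member has the lower barrier, by 2.3 kcal/mol. The formyl member's barrier moves by -3.5 kcal/mol from electronic energy to free energy, the trimethylsilyl member's by -3.0 kcal/mol; taken as the trimethylsilyl member's barrier less the formyl member's, the gap is +1.8 kcal/mol in electronic energy and +2.3 kcal/mol in free energy, a move of 0.5 kcal/mol. With 320 pairs of 264 reactions of this class counted, by size, the median move is 3.0 kcal/mol for a barrier and 0.3 kcal/mol for a gap, and eight gaps of ten move by 0.8 kcal/mol or less; the order that is called in electronic energy, in 131 pairs, stands in free energy in 111, is turned round in none and is too close to call in 20; this pair is among those counted. For a further pair of this class, carry the gap over from electronic energy to free energy unchanged and allow 0.8 kcal/mol, which covers eight cases of ten; the barriers themselves move at least twice as far: 3.0 kcal/mol in the median against 0.3 kcal/mol; what is counted is what the change of the kind of energy does to a pair's gap, not the error of the harmonic treatment. For this pair the gap's move is 0.5 kcal/mol: within the 0.8 kcal/mol that covers eight cases of ten; the order of the two holds, with the formyl member the lower in electronic energy as in free energy.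

How often such an estimate holds was counted on some computed cases of the class; for further cases it may hold less often.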